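Student: I have one ring closure and three levels of theory, so how high is the barrier at each of them?

Tutor: Start with the ring of atoms in which the bonds change, and only then turn to energies. At the saddle point the reacting atoms form a ring of four atoms. To see where that ring comes from, read the reactant `C/[C:2](C(=O)[N:3]=[O:1])=[CH:8]/O`. C2 carries a methyl group and is double-bonded to C8, which bears a hydroxyl group and a hydrogen. C2 is also joined to a carbonyl carbon, and that carbon is bonded to N3, which is double-bonded to O1. The chain therefore runs from C8 through C2 and the carbonyl carbon to N3.

Now read the product `C[C:2]1=C([O-])[N+:3](=[O:1])[C@@H:8]1O`. Here C8-N3 forms as the one new bond of the step. C2-C8 drops to a single bond in the drawing, as does the carbonyl C=O, while the bond from C2 to the former carbonyl carbon rises to a double bond. N3 now has a formal positive charge and the former carbonyl oxygen a formal negative one. The molecule as drawn has become a four-membered ring with a new stereocentre.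

All three structures along this path, the saddle point and the minima on either side, were optimised at B3LYP-D3(BJ)/def2-SVP. Each further level is a single point on those structures. Before any energy, the convention: what follows is electronic energy at B3LYP-D3(BJ)/def2-SVP in the gas phase wherever nothing else is named, with each barrier counted from the minimum at the reactant end of the path.

How high is the climb at the geometry's own level? The optimised structures yield a barrier in electronic energy above the minimum at the reactant end of the path at B3LYP-D3(BJ)/def2-SVP in the gas phase that comes to 30.0 kcal/mol. Where does the closed ring lie relative to the open chain? The same structures lead to a reaction energy in electronic energy between the minima at the two ends of the path at B3LYP-D3(BJ)/def2-SVP in the gas phase that comes to 16.7 kcal/mol.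

What happens to these two quantities when the level changes? Take the other two levels one by one. The single points of the next level return a barrier in electronic energy above the minimum at the reactant end of the path at M06-2X/def2-TZVP//B3LYP-D3(BJ)/def2-SVP in the gas phase that comes to 33.8 kcal/mol. As for the shift, set against B3LYP-D3(BJ)/def2-SVP, M06-2X/def2-TZVP//B3LYP-D3(BJ)/def2-SVP raises the barrier, counted from the minimum at the reactant end of the path, by 3.8 kcal/mol, both in electronic energy in the gas phase. For the two ends of the path, this level has a reaction energy in electronic energy between the minima at the two ends of the path at M06-2X/def2-TZVP//B3LYP-D3(BJ)/def2-SVP in the gas phase that comes to 17.5 kcal/mol.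

The remaining level comes now. Its single points yield a barrier in electronic energy above the minimum at the reactant end of the path at ωB97M-V/def2-TZVP//B3LYP-D3(BJ)/def2-SVP in the gas phase that comes to 33.1 kcal/mol, and beside it stands a reaction energy in electronic energy between the minima at the two ends of the path at ωB97M-V/def2-TZVP//B3LYP-D3(BJ)/def2-SVP in the gas phase that comes to 17.3 kcal/mol. For the shift at this saddle point, set against B3LYP-D3(BJ)/def2-SVP, ωB97M-V/def2-TZVP//B3LYP-D3(BJ)/def2-SVP raises the barrier, counted from the minimum at the reactant end of the path, by 3.1 kcal/mol, both in electronic energy in the gas phase.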